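In `C[C:2](C)=[N:1]N[C:9](=O)[OH:7]>>C[C:2](C)([N:1]1N[C:9]1=O)[OH:7]` the bonds to be made are C9-N1 and C2-O7, and the bond to be broken is C9-O7. The steps classed with this one are steps that start from one molecule, taken from a public data set and computed anew; they share one pattern of bonds with it: a carbon-nitrogen bond forms, a carbon-oxygen bond forms, a carbon-oxygen bond breaks and a carbon-nitrogen double bond becomes a single bond. The sorting looks at the changing bonds and at which of them share an atom, at nothing beyond in the molecule; the members hold up to 9 non-hydrogen atoms. The reactant is an open-chain hydrazone: C2 carries two methyl groups and a double bond to N1, and N1 has a single bond to a second nitrogen. That second nitrogen bears one hydrogen and is bonded to C9. C9 is the carbon of a carboxylic acid group, with a double bond to its carbonyl oxygen and a single bond to the hydroxyl oxygen O7. The atoms C2, N1, the second nitrogen, C9 and O7 make up a chain of five atoms, with C2 and O7 at its two ends. C2-N1 drops to a single bond. New in the product is a ring of three atoms, closed by C9-N1 and made up of N1, the second nitrogen and C9. In that ring C9 bears the carbonyl oxygen, and N1 bears C2. C2 now bears the two methyl groups, N1 and the hydroxyl oxygen O7. Electronic energies in the gas phase, barriers from the minimum at the reactant end of the path; both levels on geometries from B3LYP-D3(BJ)/def2-SVP. The barrier of this step: 76.1 kcal/mol at B3LYP/def2-SVP; 76.3 kcal/mol at B3LYP-D3(BJ)/def2-SVP; the move, +0.2 kcal/mol. Of its class 74 steps are computed alike: for them that move has a median of -0.4 kcal/mol, and eight of ten lie between -1.6 kcal/mol and +0.2 kcal/mol: this step lies at the upper edge of that span. In the median the class hardly moves, by -0.4 kcal/mol: what matters is the allowance; for a next step of this class computed alike, add the class's median to its barrier at B3LYP/def2-SVP and allow 1.2 kcal/mol either way for the barrier at B3LYP-D3(BJ)/def2-SVP: it held in eight of ten or more of these steps. This step's own barriers, 76.1 kcal/mol at B3LYP/def2-SVP and 76.3 kcal/mol at B3LYP-D3(BJ)/def2-SVP, differ by 0.2 kcal/mol; once the median is added the distance is 0.6 kcal/mol (the sum: 75.7 kcal/mol): within the allowance; here the barrier at B3LYP/def2-SVP taken as it is lies nearer than the sum. The 74 steps counted include this step.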